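`FC(F)(F)[C:3]#[N+:4][O-:2].CC[C:9](C)=[S:8]>>CC[C@:9]1(C)[O:2][N:4]=[C:3](C(F)(F)F)[S:8]1`

`FC(F)(F)[C:3]#[N+:4][O-:2].C[C:9](C1CC1)=[S:8]>>C[C@@:9]1(C2CC2)[O:2][N:4]=[C:3](C(F)(F)F)[S:8]1`

The two reactions drawn here belong to one class: read from left to right, each is a 1,3-dipolar cycloaddition of a nitrile oxide to a thiocarbonyl group.

Same in both: the nitrile oxide, a chain of O2, N4 and C3, with a formal positive charge on N4, a formal negative charge on O2 and the trifluoromethyl group on C3. Same again: the thiocarbonyl carbon C9, double-bonded to S8 and bearing a methyl group. Each partner is a thioketone.

The bond changes are shared as well. Two bonds form: C3-S8 and O2-C9. No bond breaks outright. S8-C9 drops to a single bond, and C3-N4, drawn triple in the nitrile oxide, is drawn double in the product. The formal charges on N4 and O2 are gone from the product.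

The one thing changed is the other group on C9. In the ethyl member it is an ethyl group. In the cyclopropyl member it is a three-membered carbon ring joined to C9 through one ring carbon. Either way, the varied group sits directly on a reacting atom, the one that takes on the new bond to O2.

Each product is a five-membered ring running C9, O2, N4, C3, S8 and back to C9. C3 keeps the trifluoromethyl group. C9 ends up with four different substituents, O2, S8, the methyl group and the varied group, and is drawn with one defined configuration.

No lower barrier is named where the two lie within 1.0 kcal/mol; all barriers here are electronic energies in the gas phase; the zero of both barriers is the separated molecules; each structure is the one optimised at B3LYP-D3(BJ)/def2-SVP, whatever the level of its energy.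

For the ethyl member the barrier at M06-2X/def2-TZVP is 6.1 kcal/mol, for the cyclopropyl member it is 7.3 kcal/mol: the ethyl member has the lower barrier, by 1.2 kcal/mol.

At ωB97M-V/def2-TZVP one finds a barrier of 4.6 kcal/mol for the ethyl member and of 6.1 kcal/mol for the cyclopropyl member; between the two lies a gap of 1.5 kcal/mol, the ethyl member being the lower.

The ethyl member's barrier moves by -1.5 kcal/mol from M06-2X/def2-TZVP to ωB97M-V/def2-TZVP, the cyclopropyl member's by -1.2 kcal/mol; the gap between the two, counted as the cyclopropyl member's barrier less the ethyl member's, changes from +1.2 kcal/mol to +1.5 kcal/mol, by 0.3 kcal/mol.

Across 50 counted pairs of 46 reactions in this class, the same change of level moves a barrier by 2.2 kcal/mol in the median and a pair's gap by 0.3 kcal/mol, sizes without sign; eight of ten gaps move by 0.7 kcal/mol or less; where the gap is called at M06-2X/def2-TZVP, in 31 pairs, the order holds at ωB97M-V/def2-TZVP in 31, turns in none and is too close to call in none; the count takes in this pair too.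

With a further pair of the class in view, the estimate of the gap at ωB97M-V/def2-TZVP is the gap at M06-2X/def2-TZVP, to within 0.7 kcal/mol in eight cases of ten; a barrier by itself moves by 2.2 kcal/mol in the median, at least twice as far as a gap (0.3 kcal/mol); what is counted is what the change of level does to a pair's gap, not the error of either level.

Here the gap moves by 0.3 kcal/mol, which is within the allowance of 0.7 kcal/mol; the ethyl member has the lower barrier at M06-2X/def2-TZVP and at ωB97M-V/def2-TZVP alike: the order holds.

How often such an estimate holds was counted on some computed cases of the class; for further cases it may hold less often.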